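`C[Si](C)(C)[N:4]=[N+:1]=[N-:6].c1coc([C:5]#[CH:9])n1`

Both reactions start from the same alkyne, `c1coc([C:5]#[CH:9])n1`, with the terminal carbon C9 and the inner carbon C5, which carries the oxazole ring. Both pair it with an azide, whose three nitrogens N4, N1 and N6 stand in a row. In both, two bonds must form, N4-C9 and N6-C5, and these close a ring of five atoms. The trimethylsilyl member is drawn in full here: `C[Si](C)(C)[N:4]=[N+:1]=[N-:6].c1coc([C:5]#[CH:9])n1>>C[Si](C)(C)[n:4]1[n:1][n:6][c:5](-c2ncco2)[cH:9]1`. The other member uses the azide `[N-]=[N+]=Nc1ccc(C(F)(F)F)cc1`, with a 4-(trifluoromethyl)phenyl group in the same place.

The one thing changed is the group on N4. In one azide N4 is bonded to silicon, in the other to a carbon of a benzene ring. This group is no distant spectator: N4 is itself an atom that gains a bond.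

What has to be known? Does a change at that atom move the barrier, and by how much? Does it disturb the balance between the two new bonds? Does it alter where the step ends? None of this can be read from the drawings, and each question needs its own number.

Unless something else is named, barriers are counted from the separated molecules and given in electronic energy, in the gas phase, at ωB97M-V/def2-TZVP//B3LYP-D3(BJ)/def2-SVP. In the calculation, from the 4-(trifluoromethyl)phenyl member to the trimethylsilyl member the barrier in electronic energy above the separated molecules at ωB97M-V/def2-TZVP//B3LYP-D3(BJ)/def2-SVP in the gas phase goes up by 1.2 kcal/mol, from 19.5 kcal/mol to 20.7 kcal/mol.

A barrier alone says nothing about the structure at its top, so the transition states need inspecting. Bond orders are Wiberg bond orders in the IAO basis, at B3LYP-D3(BJ)/def2-SVP. The bond to question is N4-C9, which touches the changed group, and then N6-C5, at the other end of the azide. How do the two compare with trimethylsilyl on N4? In the calculation, at the transition state of the trimethylsilyl member, N4-C9 and N6-C5 are about equally far along. And with the aryl group in that position? Here N4-C9 and N6-C5 are about equally far along at the transition state of the 4-(trifluoromethyl)phenyl member.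

A sceptic still has to compare the members directly. How far has each bond come, member against member? Computed side by side, the two members are about the same in the mean share of their change in bond order that the two forming bonds have made, the share of its change in bond order that N4-C9 has made and the share of its change in bond order that N6-C5 has made, all at the transition state. Where on the path does the saddle point lie? For this pair, the transition state is early in both members.

How evenly do the two new bonds change? One number measures that, and the synchronicity at the transition state of the 4-(trifluoromethyl)phenyl member, 0.97, is larger than that at the transition state of the trimethylsilyl member, 0.90. Where does each step end? For the finished rings, the reaction energy in electronic energy between the separate, relaxed molecules of the two sides at ωB97M-V/def2-TZVP//B3LYP-D3(BJ)/def2-SVP in the gas phase for the trimethylsilyl member, -71.7 kcal/mol, is higher than that for the 4-(trifluoromethyl)phenyl member, -74.5 kcal/mol.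

One doubt remains: how far does the barrier difference hang on the method? At the level used for the geometries, the barrier in electronic energy above the separated molecules at B3LYP-D3(BJ)/def2-SVP in the gas phase for the trimethylsilyl member, 15.8 kcal/mol, is higher than that for the 4-(trifluoromethyl)phenyl member, 14.4 kcal/mol.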